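`C[Se:7]c1c(F)c(F)c(F)c(F)c1F.FC(F)(F)[C:8](=[O:5])[O:3][OH:4]`

How high is the barrier of this step, and how does that height depend on the kind of energy and on the point from which it is counted?

The selenium atom Se7 carries a methyl group and a benzene ring with five fluorine atoms. In the other molecule, O4 stands at the end of the peroxide chain and bears H4. Its neighbour O3 is bonded to C8, and C8 carries the double-bonded O5 and a trifluoromethyl group. The reaction as drawn is `C[Se:7]c1c(F)c(F)c(F)c(F)c1F.FC(F)(F)[C:8](=[O:5])[O:3][OH:4]>>C[Se@:7](c1c(F)c(F)c(F)c(F)c1F)=[O:4].FC(F)(F)[C:8]([OH:5])=[O:3]`. As drawn, from left to right, this step is an oxidation of a selenide to the selenoxide by a peracid. Comparing the two sides, Se7-O4 forms and H4-O5 forms; O4-H4 breaks and O4-O3 breaks. C8-O5 drops to a single bond, and O3-C8 rises to a double bond.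

All of this change passes through one saddle point. How high does it stand above the two molecules? How does that figure move from one kind of energy to the next? And where does the count begin?

To place the saddle point, unless the sentence names something else, read every energy as electronic energy at ωB97M-V/def2-TZVP on geometries from B3LYP-D3(BJ)/def2-SVP in the gas phase and every barrier as measured from the separated molecules. The calculation finds an 11.1 kcal/mol barrier at ωB97M-V/def2-TZVP//B3LYP-D3(BJ)/def2-SVP in the gas phase, in electronic energy, above the separated molecules. With zero-point energy included, the saddle point carries a 10.8 kcal/mol barrier at ωB97M-V/def2-TZVP//B3LYP-D3(BJ)/def2-SVP in the gas phase, in electronic energy with zero-point energy, above the separated molecules. Next comes an 11.0 kcal/mol barrier at ωB97M-V/def2-TZVP//B3LYP-D3(BJ)/def2-SVP in the gas phase, in enthalpy, above the separated molecules.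

The free energy of activation is the difference in Gibbs free energy between the saddle point and the chosen starting state, the quantity that enters the rate constant of transition-state theory. For this step the computed value is a 22.1 kcal/mol barrier at ωB97M-V/def2-TZVP//B3LYP-D3(BJ)/def2-SVP in the gas phase, in free energy (harmonic, 1 atm), above the separated molecules. At the other standard state the figure is a 20.3 kcal/mol barrier at ωB97M-V/def2-TZVP//B3LYP-D3(BJ)/def2-SVP in the gas phase, in free energy (harmonic, 1 M), above the separated molecules. A separate treatment of the low modes brings a 24.4 kcal/mol barrier at ωB97M-V/def2-TZVP//B3LYP-D3(BJ)/def2-SVP in the gas phase, in free energy (low modes after Grimme, 1 atm), above the separated molecules. Its counterpart at the other standard state is a 22.5 kcal/mol barrier at ωB97M-V/def2-TZVP//B3LYP-D3(BJ)/def2-SVP in the gas phase, in free energy (low modes after Grimme, 1 M), above the separated molecules.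

The starting point is a separate choice. The two partners can be taken as separated molecules, or as the complex they form at the reactant end of the path. Counted from that complex, the saddle point has a 17.4 kcal/mol barrier at ωB97M-V/def2-TZVP//B3LYP-D3(BJ)/def2-SVP in the gas phase, in electronic energy, above the complex of the two partners. The same complex serves as the zero for a 15.7 kcal/mol barrier at ωB97M-V/def2-TZVP//B3LYP-D3(BJ)/def2-SVP in the gas phase, in free energy (harmonic, 1 atm), above the complex of the two partners. With the low modes treated separately, the figure is a 16.1 kcal/mol barrier at ωB97M-V/def2-TZVP//B3LYP-D3(BJ)/def2-SVP in the gas phase, in free energy (low modes after Grimme, 1 atm), above the complex of the two partners.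

How far apart do the two zeros lie? Counted from the complex of the two partners the barrier in electronic energy at B3LYP-D3(BJ)/def2-SVP in the gas phase is 11.2 kcal/mol higher than counted from the separated molecules. The depth of the complex is no sharp number here: in a double-zeta basis close partners borrow each other's basis functions, and that lowers both the complex and the transition state by a few kcal/mol against the separated molecules.

Where does the step lead? The step has a -40.9 kcal/mol reaction energy at ωB97M-V/def2-TZVP//B3LYP-D3(BJ)/def2-SVP in the gas phase, in electronic energy, between the minima at the two ends of the path. The same path has a -37.5 kcal/mol reaction energy at B3LYP-D3(BJ)/def2-SVP in the gas phase, in electronic energy, between the minima at the two ends of the path.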